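`CCO[C@H:1]([O:9][CH:2]=[CH2:5])[CH:3]=[CH2:8]>>CCO/[CH:1]=[CH:3]\[CH2:8][CH2:5][CH:2]=[O:9]`

`c1cc([C@@H:1]([O:9][CH:2]=[CH2:5])[CH:3]=[CH2:8])ccn1>>c1cc(/[CH:1]=[CH:3]\[CH2:8][CH2:5][CH:2]=[O:9])ccn1`

One class holds both reactions shown: taken from left to right as drawn, either one is a Claisen-type [3,3]-sigmatropic rearrangement of an allyl vinyl or allyl aryl ether, sulfide or amine.

The single change between the two structures is the group on C1: an ethoxy group in the ethoxy member, a 4-pyridyl ring in the 4-pyridyl member. On the left-hand side of each reaction stands an ether in which O9 links C1 to C2. C2 carries a double bond to C5, and C1 carries C3, which is doubly bonded to C8. On the right-hand side stands an aldehyde with C2 as its carbonyl carbon, joined through C5 and C8 to C3, and C3 is doubly bonded to C1. The bond C5-C8 is new on the right-hand side, and the bond O9-C1 is gone. C2-O9 rises to a double bond, C1-C3 rises to a double bond, C5-C2 drops to a single bond, and C3-C8 drops to a single bond. The changed group sits on C1 on both sides, directly on an atom whose bonds change: on the left-hand side C1 holds O9, and on the right-hand side it is one end of the double bond to C3. In the ethoxy member the oxygen of the group is bound to C1; in the 4-pyridyl member a ring carbon is bound to C1, and the ring nitrogen lies across the ring from that carbon.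

Reactants and products keep the structures optimised at B3LYP-D3(BJ)/def2-SVP, at whichever level their energy is computed; what is compared throughout is the electronic reaction energy in the gas phase; two reaction energies within 1.0 kcal/mol of each other are too close to call; otherwise the more negative one is named as the lower; right-hand side less left-hand side, taken between the reactant and the product, each at its lowest located minimum: that is either member's reaction energy. At B3LYP/def2-SVP the reaction energy of the ethoxy member is -15.8 kcal/mol and that of the 4-pyridyl member -20.4 kcal/mol; the two differ by 4.6 kcal/mol, with the 4-pyridyl member the lower. Taken at B3LYP-D3(BJ)/def2-SVP, the reaction energy is -17.4 kcal/mol in the ethoxy member's case and -18.9 kcal/mol in the 4-pyridyl member's; the difference comes to 1.5 kcal/mol, and the lower value belongs to the 4-pyridyl member. The 4-pyridyl member's reaction energy less the ethoxy member's equals the energy of an exchange on paper, in which the 4-pyridyl member's reaction runs forwards and the ethoxy member's backwards. Between B3LYP/def2-SVP and B3LYP-D3(BJ)/def2-SVP the shifts in reaction energy are -1.6 kcal/mol for the ethoxy member, +1.5 kcal/mol for the 4-pyridyl member; with its sign, the difference is -4.6 kcal/mol before and -1.5 kcal/mol after the change, 3.1 kcal/mol apart. In this class, where 1,479 pairs of 1,517 reactions are counted, by size, reaction energies shift by 1.5 kcal/mol in the median and differences change by 0.7 kcal/mol; eight in ten differences change by no more than 1.5 kcal/mol; a lower member is named at B3LYP/def2-SVP in 1,088 pairs; at B3LYP-D3(BJ)/def2-SVP that member stays lower in 931, gives way in 5, and the call is too close in 152; this pair was itself counted. On a further pair from this class, estimate the difference at B3LYP-D3(BJ)/def2-SVP by the one at B3LYP/def2-SVP; eight times out of ten the two lie within 1.5 kcal/mol; of the 1,088 ranked pairs the ranking survives in 931; single reaction energies are shifted at least twice as much, 1.5 kcal/mol against 0.7 kcal/mol in the median; agreement between the two settings is counted; the accuracy of either level is a separate matter. This pair's own difference changes by 3.1 kcal/mol between the two settings, outside the rule's 1.5 kcal/mol; the 4-pyridyl member stays the lower member, at B3LYP/def2-SVP and at B3LYP-D3(BJ)/def2-SVP.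

How often such an estimate holds was counted on some computed cases of the class; for further cases it may hold less often.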